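A forecaster could see the structures, the bonds that change, the level, the medium and the question asked, and could see no number of the calculation. The reaction as drawn is `[C:9](C)(=[O:7])[O:8][C@:5](CCN(C)C)(c1cccc2ccccc21)[C@H:3](c1ccccc1)c1c(nc(cc1)C(C)(C)C)OC>>O(c1c(ccc(n1)C(C)(C)C)/[C:3](c1ccccc1)=[C:5](\c1cccc2ccccc21)CCN(C)C)C.[OH:7][C:9](=[O:8])C`. As drawn, the step is a loss of acetic acid from an acetate.

In the reactant, C3 bears H3, a phenyl ring and a pyridine ring with methoxy and tert-butyl substituents. Its neighbour C5 bears a naphthyl ring, a two-carbon chain ending in a dimethylamino group, and the acetate oxygen O8. The acetate carbon C9 also carries a methyl group and the carbonyl oxygen O7. Two bonds break, C5-O8 and C3-H3, and O7-H3 forms. In the products, C3-C5 is the double bond of a tetrasubstituted alkene, and C9 belongs to acetic acid, with O8 as its carbonyl oxygen and O7 as its hydroxyl oxygen.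

The forecaster pictured O7 reaching around to take H3 from C3 as C5-O8 breaks. It expected an ion-pair-like transition state with positive charge on C5 and negative charge spread over the two acetate oxygens. The forecaster reasoned that a tertiary C5 with a naphthyl ring should stabilise that cation. It reasoned that the phenyl and pyridine rings on C3 should make H3 relatively acidic. The forecaster judged that this stabilisation should lower the barrier, and that the flattening of C5 should lower it further. It assumed a small entropy cost for the tight cyclic motion. The forecaster expected C5-O8 to stretch well ahead of the proton transfer. H3 should sit a little closer to O7 than to C3.

The coordinates and energies were obtained with OrbMol v2, which is a neural network potential. The potential approximates ωB97M-V with def2-TZVPD. A small network taught on like steps at the potential's target DFT level adjusted the electronic energies and left the geometries unchanged. As for the numbers, the zero is the starting minimum, in gas-phase free energy (1 atm, 298 K, Grimme's treatment of low modes). For the height of the step, the computation gives a barrier that comes to 26.7 kcal/mol. The blind guess of 30.0 kcal/mol for the barrier proved 3.3 kcal/mol too high. The same step has a reaction energy of -13.4 kcal/mol from start to end of the path, the products lying together as one complex. A single starting conformer stands behind the barrier.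

The bond that must break at C5 comes next. The optimised structures show C5-O8 of length 1.47 Å at the path's start and a C5-O8 distance of 2.41 Å in the transition state. The guess of 2.40 Å for C5-O8 came out 0.01 Å too short. At C3, the bond to H3 has a C3-H3 length of 1.09 Å at the path's start and a C3-H3 distance of 1.17 Å at the saddle point.

The Wiberg bond orders were computed with GFN2-xTB. The saddle point carries a C5-O8 bond order of 0.13 at the saddle point and a C3-H3 bond order of 0.64. Around the acetate carbon stand a C9-O7 bond order of 1.42 and an O8-C9 bond order of 1.52. Between the two carbons of the new alkene, the computation returns a C3-C5 bond order of 1.21.

The bond that forms remains. The acid product has an O7-H3 length of 0.97 Å at the path's product end. The saddle point shows an O7-H3 bond order of 0.16 in the transition state and an O7-H3 distance of 1.63 Å at the saddle. The guess of 1.30 Å for O7-H3 came out 0.33 Å too short. The guess that H3 would sit a little closer to O7 than to C3 did not hold, as H3 is still nearer C3 at the saddle. The correction enters the electronic energy only, and the thermal terms are the potential's own.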